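Start with the bonds, and read them off the drawn step: `O=S(CCC)(=O)Nc1ccc(F)c(NC(=O)N(C[CH:1]=[CH2:9])c2ncnc(NC)[c:2]2)c1F>>c1c(c(F)c(c(F)c1)NC(N1c2ncnc([c:2]2[CH2:9][CH:1]C1)NC)=O)NS(=O)(=O)CCC`. One bond has to be made, C9-C2, and you see none drawn as breaking. C9-C1 becomes a single bond. The drawing shows an attack of an aryl radical on an allyl group that closes a six-membered ring.

What sits around the reacting atoms? In the reactant, C2 is a ring carbon of the pyrimidine and carries the unpaired electron. One of its ring neighbours bears the methylamino group. The other bears the urea nitrogen, and that same nitrogen holds the allyl group. C9 is the terminal methylene of that allyl group, and C1 is its inner carbon. In the product, you find the unpaired electron on C1, and C9 is bonded to both C1 and C2.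

Now picture the transition state. How far apart are C9 and C2 there, and how long is C9-C1? The transition state has a C9-C2 separation of 2.28 Å at the saddle point and a C9-C1 distance of 1.35 Å in the transition structure. What do the two sides show for comparison? The reactant has C9-C1 measuring 1.32 Å at the path's start. The product has a C9-C1 length of 1.48 Å at the path's end, beside a C9-C2 separation of 1.51 Å at the path's product end.

Now you need energies. For these, barriers start from the path's first minimum, in gas-phase electronic energy. The energies and structures stem from OrbMol v2, which is a neural network potential. How high is the barrier to this ring closure? The calculation gives a barrier that comes to 7.8 kcal/mol. And where does the product lie in energy? The step comes with a reaction energy of -39.5 kcal/mol between the path's two minima. The barrier rests on one initial conformer. The potential imitates ωB97M-V in def2-TZVPD.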